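Start with what sits at the reacting atoms, reading across the drawing from left to right: `C[C:8]([CH3:6])=[CH:9][C-:10](C)[N+:3]#[C:4]c1ccc(Br)cc1>>C[C:8](=[CH2:6])/[CH:9]=[C:10](C)\[N:3]=[CH:4]\c1ccc(Br)cc1`. The step drawn here, read from left to right, is a [1,6] shift of hydrogen from a methyl group, cis to the dipole on the far carbon of the vinyl group, to the nitrile carbon of a C-vinyl nitrile ylide, giving a 2-azatriene.

In the reactant, C8 carries two methyl groups, and C6 is the carbon of one of them, with H6 as one of its three hydrogens. C8 has a double bond to C9, a carbon with one hydrogen of its own. C9 is joined to C10, which bears a methyl group and the formal minus charge of the drawing. Next along the chain comes N3, with the formal plus charge and a triple bond to C4. C4 has no hydrogen in the reactant, and its remaining partner is a phenyl ring with bromine para to C4.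

Only one atom changes its partner: H6 passes from C6 to C4. H6-C6 breaks and H6-C4 forms. The remaining electrons are redrawn along the chain. C6-C8 rises to a double bond, which makes C6 a methylene end in the product. C8-C9 drops to a single bond, and C9-C10 rises to a double bond. The product is drawn with no formal charges. C4 in the product carries the former H6 beside the ring and has a double bond to N3.

A solvent model enters by single points alone, on the geometries optimised in the gas phase; every barrier is taken from the reactant at its lowest located minimum; all barriers rest on electronic energies from B3LYP-D3(BJ)/def2-SVP. For this step a barrier of 10.4 kcal/mol in the gas phase stands beside one of 11.8 kcal/mol in a conductor-like polarizable continuum model of acetonitrile; that makes a shift of +1.4 kcal/mol. Looking at all 166 counted steps of this class, the median of the shifts is +1.2 kcal/mol, and +0.8 kcal/mol to +1.5 kcal/mol is the span of eight in ten; this step is one of the counted; it lies within that span. When a further step of the class is taken up, the estimate of the barrier in the conductor-like model of acetonitrile is the value in the gas phase plus 1.2 kcal/mol; the margin on that is 0.4 kcal/mol (so far does the span reach from its median); the margin takes up the spread of the shift: how near a continuum model comes to a real solvent is another matter. With this step's own numbers the rule reads 10.4 kcal/mol plus 1.2 kcal/mol, or 11.6 kcal/mol; the calculation in the conductor-like model of acetonitrile gives 11.8 kcal/mol; the gap, 0.2 kcal/mol, lies inside the margin; the barrier in the gas phase, left as it is, lies 1.4 kcal/mol from the value computed in the conductor-like model of acetonitrile.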